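A: The forecaster pictured the step `CC[C:3](=O)[N:8](C)/[CH:5]=[N:4]/c1cccc(Cl)c1>>CC[C:3](=O)[N:4](c1cccc(Cl)c1)/[CH:5]=[N:8]/C` as the propanoyl carbon C3 bridging two nitrogens. As drawn, from left to right, this step is a 1,3-shift of an acyl group between the two nitrogens of an amidine.

B: What can anyone read off the drawing?

A: On the left, C3 carries the ethyl group and the carbonyl oxygen, and it is bonded to N8, which bears the methyl group. N8 is joined to C5, and C5 is doubly bonded to N4, which bears the chlorophenyl ring with its chlorine in the meta position. On the right, C3 sits on N4. C3-N4 forms and C3-N8 breaks. C5-N4 drops to a single bond, and N8-C5 rises to a double bond. The ethyl group and the ring stay as they are.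

B: What did those structures say to the forecaster about the climb?

A: The forecaster reasoned that the lone pair of N4 was pulled into the aryl ring. The forecaster reasoned too that the chlorine would weaken that pair further. The forecaster concluded that N4 would be a poor attacker on C3. The forecaster inferred a figure for the barrier from that weak attack.

B: And the look of the transition state?

A: The forecaster argued that both bonds at C3 were of one type and ran through one carbon. The forecaster pictured a symmetrically bridged acyl group. The reactant would gain from the imine conjugated to the aryl ring, and the product would gain from the aryl-bearing amide. The forecaster expected these gains to nearly cancel, which would leave the transition state central.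

B: Which of the two partial bonds should be the longer one?

A: The forecaster judged N4 the weaker partner, so C3-N4 should be slightly longer than C3-N8.

B: Then to the calculation. What are the terms for the energies?

A: For the energies, here the level is B3LYP-D3(BJ)/def2-TZVP//B3LYP-D3(BJ)/def2-SVP in the gas phase, energies are told in electronic energy and a barrier is measured from the minimum at the reactant end of the path, save where something else is named.

B: How high does the climb come out across the levels?

A: On the geometries optimised at B3LYP-D3(BJ)/def2-SVP, the saddle point's and those of the minima on both sides, the barrier in electronic energy above the minimum at the reactant end of the path in the gas phase comes to 35.1 kcal/mol at B3LYP-D3(BJ)/def2-SVP, 38.2 kcal/mol at M06-2X/def2-TZVP, 34.0 kcal/mol at PBE0-D3(BJ)/def2-SVP, 36.0 kcal/mol at ωB97X-D/6-311+G(d,p) and 35.2 kcal/mol at B3LYP-D3(BJ)/def2-TZVP. The blind forecast of 30.0 kcal/mol for the barrier in electronic energy above the minimum at the reactant end of the path at B3LYP-D3(BJ)/def2-TZVP//B3LYP-D3(BJ)/def2-SVP in the gas phase proved 5.2 kcal/mol too low.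

B: How do the two ends of the path compare?

A: The step comes out with a 5.9 kcal/mol reaction energy in electronic energy between the minima at the two ends of the path at B3LYP-D3(BJ)/def2-TZVP//B3LYP-D3(BJ)/def2-SVP in the gas phase. At this level and between these minima, the step is more uphill than the forecaster's guess of nearly cancelling gains implied.

B: What happens to the barrier in a continuum medium?

A: Going from the gas phase to a conductor-like polarizable continuum model of toluene at B3LYP-D3(BJ)/def2-SVP, in electronic energy, moves the barrier, counted from the reactant at its lowest located minimum, by 0.4 kcal/mol: the two values count as about the same. For the other solvent, going from the gas phase to a conductor-like polarizable continuum model of acetonitrile at B3LYP-D3(BJ)/def2-SVP, in electronic energy, moves the barrier, counted from the reactant at its lowest located minimum, by 0.7 kcal/mol: the two values count as about the same.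

B: Now the geometry. How far has C3-N8 stretched?

A: The optimised structures have C3-N8 at 1.42 Å at the reactant end of the path and C3-N8 at 1.81 Å at the transition state. The forecast of 1.90 Å for C3-N8 proved 0.09 Å too long, which counts as a hit.

B: And the new bond at N4?

A: Its two points on the path are C3-N4 at 1.42 Å at the product end of the path and C3-N4 at 1.78 Å at the transition state. The forecast of 1.97 Å for C3-N4 proved 0.19 Å too long.

B: What do the electrons add to those distances?

A: The bond orders are of Wiberg's kind, in the IAO basis and the charges are IAO charges, at B3LYP-D3(BJ)/def2-SVP. The calculation sets down N4 with a charge of -0.31 e at the reactant end of the path and N4 with a charge of -0.24 e at the transition state. The methyl-bearing nitrogen appears as N8 with a charge of -0.15 e at the reactant end of the path and N8 with a charge of -0.23 e at the transition state. The carbonyl carbon appears as C3 with a charge of 0.43 e at the reactant end of the path and C3 with a charge of 0.45 e at the transition state.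

B: And the bond orders of the four bonds in play?

A: The two bonds at C3 carry a C3-N4 bond order of 0.54 and a C3-N8 bond order of 0.50. The two bonds at C5 carry an N8-C5 bond order of 1.53 and a C5-N4 bond order of 1.37.

B: Where does that put the transition state on the way from one end to the other?

A: C3-N4 has covered 50% of the way to its product bond order, and C3-N8 has covered 54% of the way to its product bond order. On average the two forming and breaking bonds stand at 52% of their change in bond order. The blind forecast that the transition state would be central holds: the transition state is central.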